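`C[CH:7](C)[NH:6]C#N`

How far is the barrier of this hydrogen loss corrected, and what margin should I keep on a further step of its kind? The ring of atoms in which the bonds change is a ring of four atoms at the saddle point, made up of C7, N6, H6 and H7, and it belongs to this reaction: `C[CH:7](C)[NH:6]C#N>>C[C:7](C)=[N:6]C#N.[H][H]`. The steps classed with this one are steps that start from one molecule, taken from two public data sets and computed anew; they share one pattern of bonds with it: a hydrogen-hydrogen bond forms, a carbon-hydrogen bond breaks, a hydrogen-nitrogen bond breaks and a carbon-nitrogen single bond becomes a double bond. In the steps of one class the same bonds change and the same ones share an atom; the members have at most 8 non-hydrogen atoms. Now let us read the drawing of this step. The reactant is isopropylcyanamide, and it is the only molecule on the left of the arrow. C7 is the central carbon of the isopropyl group: it bears two methyl groups, the hydrogen H7 and the nitrogen N6. N6 bears the hydrogen H6 and a cyano group, attached through the cyano carbon. C7 and N6 are neighbours, and each of them carries one of the two hydrogens at stake. The C7-H7 bond breaks and the N6-H6 bond breaks. The new H6-H7 bond forms between those two hydrogens, and the resulting molecule of dihydrogen is the second product. C7-N6 rises to a double bond. The other product is an imine: C7 now bears its two methyl groups and a double bond to N6, and N6 bears the cyano group. The two barriers told here count from the minimum at the reactant end of the path; in this class one molecule passes through the saddle point; all at B3LYP-D3(BJ)/def2-SVP, geometries and harmonic frequencies too, as an ideal gas at 298.15 K and 1 atm. To reach a free energy of activation the electronic barrier is corrected for zero-point energy, for thermal enthalpy and, through minus the temperature times its change, for entropy. This step's barrier is 91.1 kcal/mol in electronic energy and 85.7 kcal/mol in free energy: a correction of -5.4 kcal/mol. Over 50 counted steps of the class: a median correction of -7.0 kcal/mol, -8.6 kcal/mol to -6.2 kcal/mol for four in five; this step's correction lies over that range. An estimate for a further step of the class: its electronic barrier with 7.0 kcal/mol taken off, give or take 1.6 kcal/mol; at least four counted steps in five bear that out. For this step the median correction gives 84.1 kcal/mol, the computed barrier 85.7 kcal/mol: a gap of 1.6 kcal/mol, inside the margin; the margin is the longer of that range's two sides from the median, so a step beyond the end nearer the median can still lie inside it.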